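`CC(C)OC[C@@:2]1([Cl:5])[N:7]=[N:1]1`

Today's bonds are C2-N7 and C2-N1, and here they are in the reaction: `CC(C)OC[C@@:2]1([Cl:5])[N:7]=[N:1]1>>CC(C)OC[C:2][Cl:5].[N:7]#[N:1]`. Both of them break, and no bond forms anywhere in the drawing. Now read the left side with me. The reactant carries a three-membered ring, and that ring holds one carbon and two nitrogens. What hangs on the carbon? C2 bears Cl5 and a methylene end, and that methylene leads through an oxygen to an isopropyl group. So C2 has four neighbours on the left, and on the right it has two, Cl5 and the methylene carbon. And the nitrogens? N7 and N1 are drawn double-bonded in the ring, and on the right they are drawn triple-bonded, as a separate molecule, `N#N`.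

The step drawn here, read from left to right, is a loss of dinitrogen from a diazirine to a carbene.

You now have the step, so let us put the open questions. How high is its barrier? How far does that number move when only the method of calculating the energy changes? And where does the path end? Keep in mind that one saddle point can be quoted as several numbers, all of them correct, so you have to say which number you mean. Here is our convention: barriers are counted from the reactant at its lowest located minimum; unless something else is named they are given in electronic energy, in the gas phase, at ωB97M-V/def2-TZVP//B3LYP-D3(BJ)/def2-SVP.

On that footing, the loss of nitrogen from this ring has a barrier of 34.4 kcal/mol in electronic energy above the reactant at its lowest located minimum at ωB97M-V/def2-TZVP//B3LYP-D3(BJ)/def2-SVP in the gas phase.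

Now keep the structures as they are and change only the energy calculation. What do you get? The barrier in electronic energy above the reactant at its lowest located minimum in the gas phase, always with the saddle point and the minima on both sides as optimised at B3LYP-D3(BJ)/def2-SVP, comes to 34.8 kcal/mol at B3LYP-D3(BJ)/def2-SVP, 41.0 kcal/mol at M06-2X/6-31G(d), 37.6 kcal/mol at ωB97X-D/6-311+G(d,p), 36.1 kcal/mol at ωB97X-D/def2-TZVP and 34.4 kcal/mol at ωB97M-V/def2-TZVP.

How does each compare with the level that produced the geometries? Take them one at a time. Set against B3LYP-D3(BJ)/def2-SVP, M06-2X/6-31G(d)//B3LYP-D3(BJ)/def2-SVP raises the barrier, counted from the reactant at its lowest located minimum, by 6.2 kcal/mol, both in electronic energy in the gas phase. Now the next one: set against B3LYP-D3(BJ)/def2-SVP, ωB97X-D/6-311+G(d,p)//B3LYP-D3(BJ)/def2-SVP raises the barrier, counted from the reactant at its lowest located minimum, by 2.8 kcal/mol, both in electronic energy in the gas phase. And the third: set against B3LYP-D3(BJ)/def2-SVP, ωB97X-D/def2-TZVP//B3LYP-D3(BJ)/def2-SVP raises the barrier, counted from the reactant at its lowest located minimum, by 1.3 kcal/mol, both in electronic energy in the gas phase.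

That leaves the end of the path, with the two fragments on the right of the arrow. Where does the step lead?

The step has a 6.1 kcal/mol reaction energy in electronic energy between the minima at the two ends of the path at ωB97M-V/def2-TZVP//B3LYP-D3(BJ)/def2-SVP in the gas phase.

The calculation also gives an 11.9 kcal/mol reaction energy in electronic energy between the minima at the two ends of the path at B3LYP-D3(BJ)/def2-SVP in the gas phase.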